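`N#C[C@@H:9]1[C:8](=O)[CH:6]=[C:2]1c1ccccc1`

The bonds to ask about are C8-C9, C8-C6, C2-C9 and C6-C2, in this step: `N#C[C@@H:9]1[C:8](=O)[CH:6]=[C:2]1c1ccccc1>>N#C/[CH:9]=[C:2](/c1ccccc1)[CH:6]=[C:8]=O`. What does the drawing demand of each? C8-C9 breaks, and the four-membered ring of C9, C8, C6 and C2 is gone with it. C8-C6 rises to a double bond. C2-C9 rises to a double bond. C6-C2 drops to a single bond. No new pair of atoms is joined: all four changes fall on bonds already drawn on the left. The cyano group stays on C9, and the phenyl group stays on C2.

The step drawn here, read from left to right, is an electrocyclic ring opening of a cyclobutenone to a vinylketene.

All of this comes from the drawing alone. What the drawing cannot supply is the saddle point between the two structures, and the calculation has one, optimised with the minima on both sides at B3LYP-D3(BJ)/def2-SVP. How high does that saddle point stand? How far does the height differ from one level to another, on those same structures? And how do the two ends of the path stand against each other at each level?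

Barriers are counted from the minimum at the reactant end of the path; unless something else is named they are given in electronic energy, in the gas phase, at B3LYP-D3(BJ)/def2-SVP. The passage from the ring to the open chain costs a 21.1 kcal/mol barrier in electronic energy above the minimum at the reactant end of the path at B3LYP-D3(BJ)/def2-SVP in the gas phase.

A sceptic wants a second opinion on that height, and a third, on the same structures. One single point on them gives a 21.7 kcal/mol barrier in electronic energy above the minimum at the reactant end of the path at B3LYP/6-31G(d)//B3LYP-D3(BJ)/def2-SVP in the gas phase. The next returns a 19.3 kcal/mol barrier in electronic energy above the minimum at the reactant end of the path at B3LYP-D3(BJ)/def2-TZVP//B3LYP-D3(BJ)/def2-SVP in the gas phase. With another functional on that same basis set comes a 23.4 kcal/mol barrier in electronic energy above the minimum at the reactant end of the path at M06-2X/def2-TZVP//B3LYP-D3(BJ)/def2-SVP in the gas phase. The remaining single point, on the basis set of the optimisation, delivers a 26.6 kcal/mol barrier in electronic energy above the minimum at the reactant end of the path at ωB97X-D/def2-SVP//B3LYP-D3(BJ)/def2-SVP in the gas phase.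

Now the other end of the path: how do the two minima stand against each other? The level of the optimisation reports a reaction energy of -5.1 kcal/mol in electronic energy between the minima at the two ends of the path at B3LYP-D3(BJ)/def2-SVP in the gas phase. In the same order as before, the first single point gives a reaction energy of -3.3 kcal/mol in electronic energy between the minima at the two ends of the path at B3LYP/6-31G(d)//B3LYP-D3(BJ)/def2-SVP in the gas phase. The next has a reaction energy of -6.8 kcal/mol in electronic energy between the minima at the two ends of the path at B3LYP-D3(BJ)/def2-TZVP//B3LYP-D3(BJ)/def2-SVP in the gas phase. The calculation with the other functional on that basis set has a reaction energy of -5.1 kcal/mol in electronic energy between the minima at the two ends of the path at M06-2X/def2-TZVP//B3LYP-D3(BJ)/def2-SVP in the gas phase. The remaining single point carries a reaction energy of -0.6 kcal/mol in electronic energy between the minima at the two ends of the path at ωB97X-D/def2-SVP//B3LYP-D3(BJ)/def2-SVP in the gas phase.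

A list of barriers leaves one thing still to be asked: how far does each stand from the number of the optimisation, and in which direction? Each level has to be held against that reference on its own.

Taken in the same order, going from B3LYP-D3(BJ)/def2-SVP to B3LYP/6-31G(d)//B3LYP-D3(BJ)/def2-SVP, in electronic energy in the gas phase, moves the barrier, counted from the minimum at the reactant end of the path, by 0.6 kcal/mol, which counts as about the same. Next in that order, going from B3LYP-D3(BJ)/def2-SVP to B3LYP-D3(BJ)/def2-TZVP//B3LYP-D3(BJ)/def2-SVP, in electronic energy in the gas phase, lowers the barrier, counted from the minimum at the reactant end of the path, by 1.9 kcal/mol. For the third level, going from B3LYP-D3(BJ)/def2-SVP to M06-2X/def2-TZVP//B3LYP-D3(BJ)/def2-SVP, in electronic energy in the gas phase, raises the barrier, counted from the minimum at the reactant end of the path, by 2.2 kcal/mol. For the fourth, going from B3LYP-D3(BJ)/def2-SVP to ωB97X-D/def2-SVP//B3LYP-D3(BJ)/def2-SVP, in electronic energy in the gas phase, raises the barrier, counted from the minimum at the reactant end of the path, by 5.5 kcal/mol.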